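`[RhH:5]<-1(<-[CH:4](=[CH2:2]1)c1c(nccc1[C@H]1[C@@H]([C@H](O)[C@@H](CO)O1)O)C(N)=O)(<-[P](C1CCCCC1)(C1CCCCC1)C1CCCCC1)(<-[C-:1]#[O+])<-[C-]#[O+]`

Our organic partner is an alkene, C4-C2, held side-on on Rh5, and C4 carries a pyridine ring whose two neighbouring ring positions hold a carboxamide and a five-membered sugar ring. We put the step on the board: `[RhH:5]<-1(<-[CH:4](=[CH2:2]1)c1c(nccc1[C@H]1[C@@H]([C@H](O)[C@@H](CO)O1)O)C(N)=O)(<-[P](C1CCCCC1)(C1CCCCC1)C1CCCCC1)(<-[C-:1]#[O+])<-[C-]#[O+]>>[Rh:5](<-[C-:1]#[O+])(<-[P](C1CCCCC1)(C1CCCCC1)C1CCCCC1)(<-[C-]#[O+])[C@@H:4](c1c(nccc1[C@H]1[C@@H]([C@@H]([C@@H](CO)O1)O)O)C(=O)N)[CH3:2]` At the start Rh5 carries tricyclohexylphosphine and two carbon monoxide ligands. H5 sits directly on Rh5 in this drawing. The step is a hydride shift from rhodium to the end carbon of a bound alkene. In the drawing C2-H5 forms while Rh5-H5 and Rh5-C2 break. OrbMol v2 (a neural network potential) yielded both energies and geometries. At the start the alkene lies across the line from Rh5 to H5, so its turn is part of the climb. Before we look at any numbers, we hear the forecast.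

The forecaster saw the kind of step, the drawing and a short note on the start, and no number. It reasoned that the carbonyls pulled electron density from rhodium, leaving H5 only moderately hydridic and the alkene weakly held, which pointed to an easy insertion. It then found reasons for a stiffer climb: the alkene had to turn until C2 lay in line with the Rh5-H5 bond, and that turn pushed the arene toward the other ligands. Rhodium was also headed for C4, a crowded benzylic carbon whose ring, substituted at both ortho positions, twisted out of conjugation and gave up most of its benzylic stabilisation, while the tricyclohexylphosphine pressed on this group. The electron-poor pyridine and weak contacts from the amide or the sugar hydroxyls seemed able to help a little, though those contacts could equally have favoured the start. It settled on a barrier somewhat above that of a simple alkene and a saddle point slightly early to central, with H5 still near rhodium and C2-H5 still long.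

Now we open the calculation and start with H5, the atom in transit. Rh5-H5 runs from 1.55 Å before the step to 1.63 Å in the transition structure, and the forecast of 1.66 Å for Rh5-H5 in the transition state proved 0.03 Å too long. C2-H5 is 1.56 Å at the saddle and 1.09 Å after the step, and the guess of 1.72 Å for C2-H5 in the transition state proved 0.16 Å too long. We then trace the ring that Rh5, C4, C2 and H5 make. At the transition state Rh5-C2 reads 2.25 Å, and Rh5-C4 reads 2.18 Å in the transition state. The angle C4-Rh5-H5 measures 75° at the saddle point, and at the saddle point the angle Rh5-H5-C2 comes to 90°. Next we follow the old alkene bond. C4-C2 passes from 1.39 Å before the step to 1.43 Å in the transition state and to 1.55 Å after the step. We also keep an eye on C1, the carbon of a carbon monoxide ligand on Rh5. Rh5-C1 is 1.97 Å at the transition state, against 1.92 Å before the step and 1.88 Å after the step. OrbMol v2 aims to copy ωB97M-V/def2-TZVPD, and a small network trained at that level on similar steps corrected its electronic energies. Now we go to the energies. Barriers count from the first minimum, in gas-phase electronic energy. The climb comes to a barrier of 11.9 kcal/mol. A single starting conformer lies behind the barrier. End minus start comes to -0.4 kcal/mol, and the two count as level. On the barrier the forecaster gave 13.0 kcal/mol, which is 1.1 kcal/mol too high. Two limits stay on the board with these figures. Zero-point energy is missing from the electronic energies, while a hydrogen moves in this step. Forms with the ligands rearranged were not computed. The earlier and later steps of the cycle were not computed.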